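How high is the barrier between an aryl radical and the allyl double bond tethered beside it? The step is drawn as `c1(c(O)cc2c(c1Br)-c1c(COC2)c(Br)c(O)c([c:1]1)OC[CH:2]=[CH2:3])O>>c12[c:1]3[C@@H:2](COc3c(O)c(Br)c2COCc2cc(O)c(O)c(c-12)Br)[CH2:3]`. This is a five-membered ring closure by an aryl radical on an allyl group. In the reactant, C1 is the ring carbon that bears the unpaired electron. One neighbour of C1 is the ring carbon joined to the second benzene ring; the other carries the allyl group through an oxygen atom. That oxygen is bonded to a methylene group, the methylene group is bonded to C2, and C2 is double-bonded to the terminal carbon C3. C2 bears one hydrogen and C3 bears two. The same ring also carries a hydroxyl group and a bromine atom. Between the drawn structures C2-C1 forms and no bond breaks. C3-C2 drops to a single bond, and the unpaired electron stands on C3, a methylene end outside the new ring. Two questions are open. How long is C2-C1 at the saddle, and how does C3-C2 there compare with the same bond on the two sides of the step? For C2-C1 the computation returns C2-C1 measuring 2.35 Å in the transition structure, against C2-C1 measuring 1.53 Å at the product end of the path. The allyl double bond appears as C3-C2 measuring 1.32 Å at the path's reactant end, C3-C2 measuring 1.34 Å in the transition structure and C3-C2 measuring 1.48 Å at the end of the path. Now the energies: the scale is gas-phase free energy (298 K, 1 atm, Grimme's treatment of low modes), from the path's first minimum. A neural network potential named OrbMol v2 supplied the energies and structures. The step faces a 2.0 kcal/mol barrier. Where does the step end? The product side comes with a -33.1 kcal/mol reaction energy from the first minimum to the last. The path started from one initial conformer. The potential mimics ωB97M-V/def2-TZVPD.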